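In `C[C@H]1N[C@H]1[C@@H]1[NH:8][CH2:6]1>>C[C@H]1N[C@H]1[C@@H]1[NH2+:8][CH-:6]1`, C6 and N8 stand side by side in a three-membered ring, and the third atom of that ring, a carbon bearing one hydrogen, carries a second three-membered ring as its substituent. The bonds that change in this step: a hydrogen-nitrogen bond forms and a carbon-hydrogen bond breaks; the members of its class, steps that start from one molecule, drawn from two public data sets and recomputed here, share this pattern. The class takes in which changing bonds share an atom and leaves out all else in a structure; in size the members go up to 9 non-hydrogen atoms. The reactant is a neutral molecule of two such rings, each made of two carbons and one nitrogen and joined by a carbon-carbon bond between ring carbons. The substituent ring bears a methyl group on its other carbon, and its nitrogen carries one hydrogen. C6 is a methylene carbon, with H6 as one of its two hydrogens, and its ring neighbours are N8 and the carbon that holds the link. N8 carries one hydrogen of its own and no substituent outside the ring. H6 is the only atom that changes partner: C6-H6 breaks and N8-H6 forms in the same step, between two atoms that are directly bonded to each other. The product is one molecule with two adjacent formal charges: N8 now bears two hydrogens and a positive charge, and C6 bears one hydrogen and a negative charge. B3LYP-D3(BJ)/def2-SVP, gas phase, for energies, geometries and harmonic frequencies alike; in this class one molecule passes through the saddle point, and both barriers count from the minimum at the reactant end of the path. A barrier with zero-point energy is the electronic barrier plus the change in the energy that vibrations retain at absolute zero. This step's barrier: 69.9 kcal/mol in electronic energy, 66.4 kcal/mol with zero-point energy; the correction is -3.5 kcal/mol. -3.7 kcal/mol is the median correction over 197 of the class's steps, and -4.3 kcal/mol to -3.2 kcal/mol holds four in five of them; the step told here lies inside that range. For a further step of the class: its electronic barrier less 3.7 kcal/mol, margin 0.6 kcal/mol: enough in at least four of five counted steps. For this step the median correction gives 66.2 kcal/mol, the computed barrier 66.4 kcal/mol: a gap of 0.2 kcal/mol, inside the margin.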